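`CC(=O)OCc1cc(C)[n:4][c:7]([N:8]=[N+:1]=[N-:9])c1`

I begin with the bonds to make and break, and I look for them at N4 and N9 in `CC(=O)OCc1cc(C)[n:4][c:7]([N:8]=[N+:1]=[N-:9])c1>>CC(=O)OCc1cc(C)[n:4]2[c:7](c1)[n:8][n:1][n:9]2`. N4 is the ring nitrogen. It is bonded to C7, and C7 carries the chain N8, N1, N9. N9 is the far end of that chain. So N4-N9 forms, and the chain closes back onto the ring. That is the one new bond in the drawing, and the drawing asks for no bond to break. C7-N8 gains double-bond character. The product has a new five-membered ring, fused to the old six-membered one. The ester group and the methyl group stand on other ring carbons, and I leave them alone.

As drawn, from left to right, this step is an azide-tetrazole ring closure.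

The saddle point and the minima on both sides were optimised at B3LYP-D3(BJ)/def2-SVP. All other levels are single points on those structures. Two questions are open. How high is the barrier to closing N4-N9? How far does that number differ from level to level?

I need an energy convention now: energies are given in electronic energy at B3LYP-D3(BJ)/def2-SVP in the gas phase and a barrier is counted from the reactant at its lowest located minimum, unless something else is named. At the level of the geometry, the ring closure has a barrier of 19.4 kcal/mol in electronic energy above the reactant at its lowest located minimum at B3LYP-D3(BJ)/def2-SVP in the gas phase. The next single point gives a barrier of 21.7 kcal/mol in electronic energy above the reactant at its lowest located minimum at M06-2X/6-311+G(d,p)//B3LYP-D3(BJ)/def2-SVP in the gas phase. The remaining one gives a barrier of 20.1 kcal/mol in electronic energy above the reactant at its lowest located minimum at ωB97X-D/6-311+G(d,p)//B3LYP-D3(BJ)/def2-SVP in the gas phase.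

Where does the closed ring end up? The geometry's own level has a reaction energy that comes to -1.3 kcal/mol in electronic energy between the reactant and the product, each at its lowest located minimum at B3LYP-D3(BJ)/def2-SVP in the gas phase. The next single point gives a reaction energy that comes to -4.8 kcal/mol in electronic energy between the reactant and the product, each at its lowest located minimum at M06-2X/6-311+G(d,p)//B3LYP-D3(BJ)/def2-SVP in the gas phase. The remaining one gives a reaction energy that comes to -5.4 kcal/mol in electronic energy between the reactant and the product, each at its lowest located minimum at ωB97X-D/6-311+G(d,p)//B3LYP-D3(BJ)/def2-SVP in the gas phase.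

Now I return to the barrier and take the differences, in the same order. Set against B3LYP-D3(BJ)/def2-SVP, M06-2X/6-311+G(d,p)//B3LYP-D3(BJ)/def2-SVP raises the barrier, counted from the reactant at its lowest located minimum, by 2.3 kcal/mol; both barriers are in electronic energy in the gas phase. For the remaining single point, set against B3LYP-D3(BJ)/def2-SVP, ωB97X-D/6-311+G(d,p)//B3LYP-D3(BJ)/def2-SVP moves the barrier, counted from the reactant at its lowest located minimum, by 0.7 kcal/mol: the two values count as about the same; both barriers are in electronic energy in the gas phase.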